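Let us stand at the reactant end of the path and look at the molecule while every bond is still as drawn. The reactant is `C#[C:1][NH:6][C:4](N)=[O:8]`. You see an ethynyl group whose inner carbon, C1, is bonded to the nitrogen N6. N6 carries one hydrogen and is bonded to the carbonyl carbon C4. C4 also holds an amino group and the oxygen O8.

Now look at the product, `[H]/[N:6]=[C:4](\N)[O:8][C:1]#C`. Where is the ethynyl group? It sits on O8. So the alkynyl carbon has moved from nitrogen to oxygen. Name the changes one by one. C1-O8 forms. N6-C1 breaks. N6-C4 rises to a double bond, and C4-O8 drops to a single bond. The atoms C1, N6, C4 and O8 are the reacting atoms, and at the transition state they form a ring of four atoms.

What is open? Three things. How high is the barrier? Where on the path does the transition state lie? And do C1-O8 and N6-C1 change together or one after the other?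

You need two conventions for the walk. On energies, unless something else is named, an energy here is an electronic energy at B3LYP-D3(BJ)/def2-SVP in the gas phase, and a barrier is counted from the minimum at the reactant end of the path. On the bonds, charges are IAO charges and bond orders are Wiberg bond orders in the IAO basis.

Take a point in the opening part of the stretch, and look at the two bonds to C1, the one to oxygen and the one to nitrogen. In the calculation, 24% into the stretch of the path in which the bonds change, the electronic energy at B3LYP-D3(BJ)/def2-SVP in the gas phase stands at 50.4 kcal/mol above the minimum at the reactant end of the path; C1-O8 is 1.85 Å long (bond order 0.26), N6-C1 is 1.43 Å long (1.00).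

Keep your eye on the same two bonds and ask where the top of the path is. As computed, the transition state lies at 60% of the stretch of the path in which the bonds change. What does C1 look like there, held between its two partners? At that place, 60% into the stretch of the path in which the bonds change, the electronic energy at B3LYP-D3(BJ)/def2-SVP in the gas phase stands at 66.0 kcal/mol above the minimum at the reactant end of the path; C1-O8 is 1.48 Å long (bond order 0.80), N6-C1 is 1.67 Å long (0.63).

How high is that top, then? The path's own answer is a barrier in electronic energy above the minimum at the reactant end of the path at B3LYP-D3(BJ)/def2-SVP in the gas phase that comes to 66.0 kcal/mol. A second treatment on the same geometries yields a barrier in electronic energy above the minimum at the reactant end of the path at ωB97M-V/def2-TZVP//B3LYP-D3(BJ)/def2-SVP in the gas phase that comes to 64.8 kcal/mol.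

Now go on to the product end of the stretch. Look at how long N6-C1 has become and at what C1-O8 is like. There, 100% into the stretch of the path in which the bonds change, the electronic energy at B3LYP-D3(BJ)/def2-SVP in the gas phase stands at 41.4 kcal/mol above the minimum at the reactant end of the path; C1-O8 is 1.34 Å long (bond order 1.05), N6-C1 is 2.20 Å long (0.07).

One question is left, the one on sequence. Does C1 take hold of O8 while letting go of N6, or is one of the two changes in front? The calculation follows each bond along the whole stretch, and along the path N6-C1 lags behind C1-O8.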